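`C[C:8]([CH:4]=[CH2:5])=[CH2:3].O=[N+]([O-])[CH:6]=[CH2:2]>>C[C:8]1=[CH:4][CH2:5][CH2:2][C@@H:6]([N+](=O)[O-])[CH2:3]1`

`CC(C)(C)[C:8]([CH:4]=[CH2:5])=[CH2:3].O=[N+]([O-])[CH:6]=[CH2:2]>>CC(C)(C)[C:8]1=[CH:4][CH2:5][CH2:2][C@H:6]([N+](=O)[O-])[CH2:3]1`

Read from left to right, both reactions drawn here are of one class: each is a Diels-Alder reaction.

Nitroethene is one partner in both reactions; its reacting atoms are C6, which carries the nitro group, and the methylene end C2, joined to C6 by a double bond. The other partner in both is a conjugated diene with the carbon chain C3, C8, C4, C5: C8-C3 and C5-C4 are double bonds, C4-C8 is a single bond, and C3 and C5 are methylene ends. In both reactions two new carbon-carbon single bonds form, C5-C2 and C3-C6, and no bond breaks outright. C8-C3, C5-C4 and C2-C6 each drop to a single bond, and C4-C8 rises to a double bond. The one group that is changed sits on C8: a methyl group in the methyl member, a tert-butyl group in the tert-butyl member. C8 is an inner carbon of the diene and forms no new bond; it stands next to C3, which gains one. Each product is a cyclohexene with the ring sequence C8, C4, C5, C2, C6, C3, its double bond between C8 and C4, the nitro group on C6 and the varied group on C8.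

Both levels are asked on one set of geometries, optimised at B3LYP-D3(BJ)/def2-SVP; the zero of both barriers is the separated molecules; a gap is called only where it is larger than 1.0 kcal/mol; the barriers are told in electronic energy, in the gas phase. At M06-2X/def2-TZVP the calculation gives 15.0 kcal/mol for the methyl member and 12.3 kcal/mol for the tert-butyl member: the tert-butyl member has the lower one, by 2.7 kcal/mol. At ωB97M-V/def2-TZVP the barrier is 16.5 kcal/mol for the methyl member and 13.8 kcal/mol for the tert-butyl member: the two lie 2.7 kcal/mol apart, and the tert-butyl member has the lower barrier. From M06-2X/def2-TZVP to ωB97M-V/def2-TZVP the methyl member's barrier moves by +1.5 kcal/mol and the tert-butyl member's by +1.5 kcal/mol: taken as the tert-butyl member's barrier less the methyl member's, the gap is -2.7 kcal/mol before the change and after, no move to the tenth. Across 3,577 counted pairs of 3,821 reactions in this class, the sizes of the moves have these medians: 0.8 kcal/mol for a barrier, 0.2 kcal/mol for a gap; for eight of ten gaps the move is 0.3 kcal/mol or less; where the gap is called at M06-2X/def2-TZVP, in 1,957 pairs, the order holds at ωB97M-V/def2-TZVP in 1,832, turns in none and is too close to call in 125; this pair is among those counted. If a further pair of this class is in question, the gap at ωB97M-V/def2-TZVP is estimated as the gap at M06-2X/def2-TZVP, plus or minus 0.3 kcal/mol in eight cases of ten; the barriers themselves move at least twice as far: 0.8 kcal/mol in the median against 0.2 kcal/mol; how true either level is lies outside these numbers. The gap of this pair moves by 0.0 kcal/mol, which lies within the 0.3 kcal/mol of eight in ten; the tert-butyl member has the lower barrier at M06-2X/def2-TZVP and at ωB97M-V/def2-TZVP alike: the order holds.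

How often such an estimate holds was counted on some computed cases of the class; for further cases it may hold less often.

The members are compared by their exo transition states, and the endo ones are left out.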